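The groups around the reacting atoms can be read straight off `CCC(=O)c1ccc(/[N:4]=[CH:1]/[C:6](C)=[N+:8]=[N-:2])cc1>>CCC(=O)c1ccc(-[n:4]2[cH:1][c:6](C)[n:8][n:2]2)cc1`. As drawn, from left to right, this step is a ring closure of an alpha-diazoimine to a 1,2,3-triazole. N4 is the imine nitrogen. It carries a benzene ring, and para to it on that ring sits a propanoyl group, a ketone carbonyl with an ethyl group on its far side. C1 is the imine carbon, double-bonded to N4, and it bears one hydrogen. C6 is the next atom along the chain: bonded to C1, it carries a methyl group and is the diazo carbon, double-bonded to N8. N8 is the middle atom of the diazo unit and bears the formal plus charge. N2 is the terminal nitrogen, bonded to N8 alone, and bears the formal minus charge. So the reactant has an open chain of five atoms, N4, C1, C6, N8, N2, and the two ends of that chain are unconnected. The one bond that forms is N4-N2, which joins those two ends. As drawn, no bond breaks. C1-C6, a single bond in the reactant, gains double-bond character, and N4-C1 and C6-N8 each drop to a single bond. N8-N2 remains a link between the same two nitrogens. What is new in `CCC(=O)c1ccc(-[n:4]2[cH:1][c:6](C)[n:8][n:2]2)cc1` is a five-membered ring made of N4, C1, C6, N8 and N2, with no formal charges left on it. N4 now bears the benzene ring plus two ring bonds, C1 has its hydrogen, C6 has its methyl group, and N8 and N2 carry no substituent. Counted from the minimum at the reactant end of the path: electronic energies, gas phase, geometries from B3LYP-D3(BJ)/def2-SVP throughout. The barrier of this step: 6.7 kcal/mol at B3LYP-D3(BJ)/def2-SVP; 9.1 kcal/mol at ωB97M-V/def2-TZVP; the move, +2.4 kcal/mol. In its class, 31 steps computed alike, the same change comes to +2.3 kcal/mol in the median and to between +2.1 kcal/mol and +2.3 kcal/mol in eight of ten: this step lies over the upper end of that span. A next step of this class computed alike: its barrier at B3LYP-D3(BJ)/def2-SVP plus the class's median, give or take 0.2 kcal/mol, is what to expect at ωB97M-V/def2-TZVP: it held in eight of ten or more of these steps. On this step itself 6.7 kcal/mol with the median added gives 9.0 kcal/mol, 0.1 kcal/mol from the 9.1 kcal/mol at ωB97M-V/def2-TZVP: within that allowance; the allowance is the longer of the span's two sides, so a step beyond the span's nearer end can still lie within the allowance; without the median added the miss is 2.4 kcal/mol; this step is itself among the 31 steps counted.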